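`CC[N+:4](=[CH2:7])[O-:6].N#CC[CH:1]=[CH2:5]>>CC[N:4]1[CH2:7][CH2:5][C@@H:1](CC#N)[O:6]1`

`c1ccc([N+:4](=[CH2:7])[O-:6])cc1.N#CC[CH:1]=[CH2:5]>>N#CC[C@@H:1]1[O:6][N:4](c2ccccc2)[CH2:7][CH2:5]1`

The two reactions shown share their class: either one, taken from left to right as drawn, is a 1,3-dipolar cycloaddition of a nitrone to an alkene.

Both reactions share one partner on the left-hand side, `[CH2:5]=[CH:1]CC#N`, whose double bond joins C5, a terminal methylene carbon, to C1, the carbon that bears the cyanomethyl group. Beside it stands a nitrone: `CC[N+:4](=[CH2:7])[O-:6]` in the ethyl member, `c1ccc([N+:4](=[CH2:7])[O-:6])cc1` in the phenyl member. In each nitrone a methylene carbon, C7, is double-bonded to N4, and N4 also carries O6; N4 bears the formal positive charge and O6 the formal negative one. The right-hand side of each reaction is a single molecule, `CC[N:4]1[CH2:7][CH2:5][C@@H:1](CC#N)[O:6]1` for the ethyl member and `N#CC[C@H:1]1[CH2:5][CH2:7][N:4](c2ccccc2)[O:6]1` for the phenyl member, with a five-membered ring whose atoms run in the order N4, C7, C5, C1, O6. Two bonds form, C7-C5 and O6-C1. The C7-N4 bond drops to a single bond, the C5-C1 bond drops to a single bond, and the formal charges on N4 and O6 are gone. The one group that is changed is the substituent on N4: ethyl in the ethyl member, phenyl in the phenyl member. On both sides it sits directly on N4, an atom whose bonds change.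

The four reaction energies are computed at B3LYP-D3(BJ)/def2-SVP for the gas phase; a reaction energy is, for both members, the difference between the separate, relaxed molecules of the two sides, left-hand side subtracted from right-hand side; the same structures, optimised at B3LYP-D3(BJ)/def2-SVP, are used for both kinds of energy, and the harmonic frequencies come from that level; which member has the lower, that is the more negative, reaction energy is said only for differences above 1.0 kcal/mol; in the free energies the temperature is 298.15 K and each molecule is an ideal gas at 1 atm; two molecules end as one in both reactions: translation and rotation are given up for vibration, a loss of entropy that the free energy counts and the electronic energy does not.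

The ethyl member has a reaction energy of -33.5 kcal/mol in electronic energy, the phenyl member one of -38.7 kcal/mol, so that the phenyl member lies 5.2 kcal/mol lower.

Taken in free energy, the reaction energy is -15.8 kcal/mol in the ethyl member's case and -21.1 kcal/mol in the phenyl member's; the phenyl member's reaction energy is the lower of the two, by 5.3 kcal/mol.

Run the phenyl member's reaction forwards and the ethyl member's backwards, on paper: the energy of that exchange is the phenyl member's reaction energy less the ethyl member's.

The shifts from electronic energy to free energy are +17.7 kcal/mol (the ethyl member) and +17.6 kcal/mol (the phenyl member); the difference was -5.2 kcal/mol and becomes -5.3 kcal/mol: a change of 0.1 kcal/mol.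

For 542 counted pairs from 654 reactions of the class, the median shift of a reaction energy is 17.4 kcal/mol in size, the median change of a difference 0.5 kcal/mol; eight in ten differences change by 1.0 kcal/mol or less; ranking is possible in electronic energy for 389 pairs: in free energy the ranking comes out the same in 361, opposite in none, too close to call in 28; this pair is one of the pairs counted for the class.

In the case of one more pair from this class, take the difference as it stands in electronic energy and use that value in free energy: eight pairs out of ten stay within 1.0 kcal/mol; the ranking is kept in 361 of 389 ranked pairs; a difference changes by 0.5 kcal/mol in the median, a reaction energy on its own shifts by 17.4 kcal/mol: at least twice as much; whether the harmonic treatment is right in itself, these counts do not say.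

The rule, applied to this pair, misses by 0.1 kcal/mol, within the 1.0 kcal/mol allowed; and the phenyl member keeps the lower reaction energy from electronic energy to free energy.

How often such an estimate holds was counted on some computed cases of the class; for further cases it may hold less often.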